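Begin at the reactant end of the path, before any bond has started to change, and read the reaction as drawn: `Fc1cccc([CH2:7][OH:4])c1.C/[CH:1]=[N:6]/C>>Fc1cccc([CH:7]=[O:4])c1.C[CH2:1][NH:6]C`. The step drawn here, read from left to right, is an uncatalysed transfer of two hydrogens from an alcohol to an imine.

What do you have on the left? The alcohol is `[OH:4][CH2:7]c1cccc(F)c1` and the imine is `C/C=N/C`. Take the alcohol. C7 is a methylene carbon, and you can count four groups on it: the hydroxyl oxygen O4, the named hydrogen H7, a second hydrogen with no label, and a benzene ring. O4 bears H4. The ring also bears a fluorine, meta to the ring carbon that holds C7. That fluorine sits on the ring and on no reacting atom.

Now take the imine. C1 and N6 are joined by a double bond. C1 bears a methyl group and one unnamed hydrogen, and N6 bears a methyl group. Neither atom has a ring next to it.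

Which bonds have to change? Start with the two that break, H7-C7 and O4-H4. Now pair them with the two that form, H7-C1 and H4-N6. You can follow each hydrogen by its label: H7 passes from carbon to carbon, and H4 passes from oxygen to nitrogen. What happens to the atoms they leave and the atoms they reach? C7-O4 rises to a double bond, and C1-N6 drops to a single bond. All six of these changes belong to the same step.

What stands on the right, then? The alcohol has become the aldehyde `[O:4]=[CH:7]c1cccc(F)c1`. Here C7 bears the ring, the unnamed hydrogen and a doubly bonded O4, and the fluorine stays where it was. The imine has become the amine `C[CH2:1][NH:6]C`. Here C1 bears the methyl group and two hydrogens, one of them the former H7, which makes it part of an ethyl group on nitrogen. N6 bears that ethyl group, its methyl group and the former H4. How far have the four forming and breaking bonds come at the saddle point, and how does this step stand among its like?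

A bond's progress is the share made of its change in Wiberg bond order from end to end of the path; the energies, electronic, in the gas phase, at B3LYP-D3(BJ)/def2-SVP, count from the complex of the two partners. The step has a barrier of 30.3 kcal/mol and a reaction energy of -0.3 kcal/mol. The saddle point has H7-C1 at 1.56 Å (bond order 0.30), H4-N6 at 1.13 Å (bond order 0.62), H7-C7 at 1.27 Å (bond order 0.61) and O4-H4 at 1.39 Å (bond order 0.27). 49%: so far, on the mean, the four forming and breaking bonds have come at the saddle point; over 38 steps of the class, computed alike, the median is 52%, and the middle eight tenths run from 49% to 56%: this step lies at the lower edge of that span, within a point of its end. Up to a reaction energy of +2.2 kcal/mol, their median, these steps make up the less uphill half, with saddle points at a median of 50%; the other half at 53%: in this class the bonds have come less far at the saddle points of the less uphill steps; this step is of the less uphill half. Beside two other classes computed alike, from the most downhill on, each with its median reaction energy and the median of how far the bonds have come at its saddle points: a Diels-Alder reaction with an alkyne as the dienophile, 78 steps: -54.9 kcal/mol, 29%; a 1,3-dipolar cycloaddition of a nitrone to an alkene, 397 steps: -20.2 kcal/mol, 39%; this step's class, 38 steps: +2.2 kcal/mol, 52%. Within 4 points of the median of this step's class: there lie eight of ten or more of its steps, and so much a next step of the class has to allow for; less far the less uphill that next step is.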